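Start with the two molecules as drawn. The diene `Br[C:5]([CH:9]=[CH2:4])=[CH2:2]` carries a bromine on C5, an inner carbon of the four-carbon chain, and its two ends, C2 and C4, are plain methylene groups. The alkene partner `CC(=O)/[CH:3]=[CH:8]/Cl` has an acetyl group on C3 and a chlorine on C8, on opposite sides of the double bond. To reach the product `CC(=O)[C@@H:3]1[CH2:2][C:5](Br)=[CH:9][CH2:4][C@H:8]1Cl`, two new bonds are needed, C2-C3 and C4-C8. C4-C9 and C5-C2 each drop to a single bond, and so does C8-C3. C9-C5 rises to a double bond. The product is a cyclohexene with the bromine on the ring double bond, and with the acetyl group and the chlorine on neighbouring ring carbons.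

In the calculation the saddle point is exo, the diene is s-cis, and the reacting atoms form a ring of six atoms there. How high is the barrier, and how much does the answer depend on the level that is asked? One convention comes before any energy: the level is B3LYP-D3(BJ)/def2-SVP in the gas phase and the energies are given in electronic energy, unless something else is named; a barrier is counted from the separated molecules. All other levels are single points on the structures optimised at that level.

For the saddle point the geometry's own level gives a barrier in electronic energy above the separated molecules at B3LYP-D3(BJ)/def2-SVP in the gas phase that comes to 11.4 kcal/mol. The product side comes with a -48.5 kcal/mol reaction energy in electronic energy between the separate, relaxed molecules of the two sides at B3LYP-D3(BJ)/def2-SVP in the gas phase.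

What do the other levels say? Take first the one named without the dispersion term, where the calculation finds a barrier in electronic energy above the separated molecules at B3LYP/def2-SVP//B3LYP-D3(BJ)/def2-SVP in the gas phase that comes to 22.3 kcal/mol. Set against B3LYP-D3(BJ)/def2-SVP, B3LYP/def2-SVP//B3LYP-D3(BJ)/def2-SVP raises the barrier, counted from the separated molecules, by 10.9 kcal/mol, both in electronic energy in the gas phase.

Next come the two other basis sets. One of them yields a barrier in electronic energy above the separated molecules at B3LYP-D3(BJ)/6-31G(d)//B3LYP-D3(BJ)/def2-SVP in the gas phase that comes to 10.5 kcal/mol. Set against B3LYP-D3(BJ)/def2-SVP, B3LYP-D3(BJ)/6-31G(d)//B3LYP-D3(BJ)/def2-SVP moves the barrier, counted from the separated molecules, by 0.8 kcal/mol, which counts as about the same, both in electronic energy in the gas phase. The other one returns a barrier in electronic energy above the separated molecules at B3LYP-D3(BJ)/def2-TZVP//B3LYP-D3(BJ)/def2-SVP in the gas phase that comes to 14.9 kcal/mol. Set against B3LYP-D3(BJ)/def2-SVP, B3LYP-D3(BJ)/def2-TZVP//B3LYP-D3(BJ)/def2-SVP raises the barrier, counted from the separated molecules, by 3.5 kcal/mol, both in electronic energy in the gas phase.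

Two levels remain. Set against B3LYP-D3(BJ)/def2-SVP, M06-2X/6-31G(d)//B3LYP-D3(BJ)/def2-SVP raises the barrier, counted from the separated molecules, by 2.4 kcal/mol, both in electronic energy in the gas phase. Set against B3LYP-D3(BJ)/def2-SVP, ωB97X-D/def2-TZVP//B3LYP-D3(BJ)/def2-SVP raises the barrier, counted from the separated molecules, by 7.8 kcal/mol, both in electronic energy in the gas phase.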